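The forecaster could see the structures, the bonds that change, the level and the medium; no number of the calculation reached it. The step as drawn:

`C[CH2:6][O:5][CH2:8][N:2]=O>>[O:5]=[CH2:8].C[CH2:6][N:2]=O`

Reading the structures: O5 is bonded to C6 of the ethyl group and to C8, the methylene carbon. C8 also carries N2, the nitrogen of the nitroso group. Across the arrow C6-N2 forms, C6-O5 breaks, C8-N2 breaks, and C8-O5 rises to a double bond. So two bonds break, one new bond appears, and the fragments are formaldehyde, `C=O`, and the ethyl nitroso compound `CCN=O`.

Now the forecast, kept short. The forecaster pictured C6 moving from O5 to N2 and C8 letting go of N2 to collapse onto O5 as a carbonyl, all through one ring of four atoms. The forecaster judged such a shift through a small ring to be orbitally awkward and little stabilized. It reasoned that the nitroso nitrogen should give the incoming carbon a reasonable acceptor site. It also expected formaldehyde to be a good leaving fragment. The ether oxygen was thought to be a poor leaving group toward a primary alkyl carbon. The forecaster concluded that the barrier should stand above those of six-center pericyclic processes.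

For the geometry, both breaking bonds should be clearly stretched at the transition state, though neither should be cleaved. C8-N2 was expected to stretch about as far as C6-O5 and to stay a touch shorter, since the carbonyl forming at C8 would already be pulling electron density and N2 would hold on a little longer. The forecaster assumed a reaction between roughly thermoneutral and mildly endothermic, with a symmetric exchange of bonds. That should put the transition state centrally along the path.

Now the calculation. The level is ωB97M-V/def2-TZVP//B3LYP-D3(BJ)/def2-SVP in the gas phase and the energies are given in electronic energy, unless something else is named; a barrier is counted from the minimum at the reactant end of the path. How high is the climb? In the calculation, on the geometries optimised at B3LYP-D3(BJ)/def2-SVP, the saddle point's and those of the minima on both sides, the barrier in electronic energy above the minimum at the reactant end of the path in the gas phase comes to 54.1 kcal/mol at B3LYP-D3(BJ)/def2-SVP, 64.3 kcal/mol at M06-2X/def2-TZVP and 61.2 kcal/mol at ωB97M-V/def2-TZVP. The blind forecast of 50.0 kcal/mol for the barrier in electronic energy above the minimum at the reactant end of the path at ωB97M-V/def2-TZVP//B3LYP-D3(BJ)/def2-SVP in the gas phase was 11.2 kcal/mol too low.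

On to the geometry of the saddle point. For the carbon-oxygen bond that breaks, the optimised structures have C6-O5 measuring 1.43 Å at the reactant end of the path and C6-O5 measuring 2.09 Å at the transition state. The forecast of 1.98 Å for C6-O5 was 0.11 Å too short, which counts as a hit. The carbon-nitrogen bond that breaks appears with C8-N2 measuring 1.50 Å at the reactant end of the path and C8-N2 measuring 1.57 Å at the transition state. The forecast of 1.90 Å for C8-N2 was 0.33 Å too long. The new carbon-nitrogen bond shows C6-N2 measuring 2.12 Å and C6-N2 measuring 1.48 Å at the product end of the path.

Charges and bond orders come next, and by bond order is meant the Wiberg bond order in the IAO basis, by charge the IAO charge, at B3LYP-D3(BJ)/def2-SVP. The oxygen shows -0.38 e on O5 at the reactant end of the path against -0.48 e on O5 at the transition state. For the nitrogen the pair is 0.07 e on N2 at the reactant end of the path against 0.16 e on N2 at the transition state.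

Then the bonds themselves, at the saddle point. The bond order of C8-N2 at the transition state, 0.80, is larger than that of C6-O5, 0.37. The remaining two bonds show a C6-N2 bond order of 0.38 at the transition state and a C8-O5 bond order of 1.16.

How far has each bond come? C6-O5 stands at 61% of its change in bond order. Beside it, C6-N2 stands at 38% of its change in bond order. For the third bond, C8-N2 stands at 16% of its change in bond order. Along the path C8-N2 lags behind C6-O5. Seen over the whole path, along the path the bonds change in one stage. The three forming and breaking bonds have made 38% of their change in bond order on average at the transition state. The blind forecast that the transition state would be central does not hold: this is an early transition state.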